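Look at what sits on the reacting atoms in `C1CC[CH:8]=[N+:9]([O-:7])C1.C/[CH:1]=[CH:4]\[N+](=O)[O-]>>C[C@H:1]1[C@H:8]2CCCC[N:9]2[O:7][C@H:4]1[N+](=O)[O-]`. C8 carries one hydrogen and stands in a six-membered ring, double-bonded to N9. N9 carries O7, with a positive formal charge on the nitrogen and a negative one on the oxygen. On the other partner, C1 bears a methyl group, C4 bears the nitro group, and a double bond joins the two. What must change? C8-C1 forms and O7-C4 forms, while C8-N9 and C1-C4 each drop to a single bond. The step drawn here, read from left to right, is a 1,3-dipolar cycloaddition of a nitrone to an alkene. The reacting atoms form a ring of five at the transition state, and its shape is endo with respect to the nitro group.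

What would one expect from the structures alone? The forecaster reasoned that the nitro group would make the alkene a good partner for the nitrone. It reasoned that a nitrone locked in its ring should be spared the entropic and conformational cost of an open-chain one. The forecaster thought that two pi bonds turning into two sigma bonds would pay off in electronic energy. It judged that one weak linkage in the new ring should leave the step downhill all the same.

So how high is the barrier? The level is ωB97M-V/def2-TZVP//B3LYP-D3(BJ)/def2-SVP in the gas phase, the energies are given in electronic energy and a barrier is counted from the separated molecules, unless something else is named. The climb comes out as a 12.3 kcal/mol barrier above the separated molecules, in electronic energy at ωB97M-V/def2-TZVP//B3LYP-D3(BJ)/def2-SVP in the gas phase. The blind forecast of 11.5 kcal/mol for the barrier in electronic energy above the separated molecules at ωB97M-V/def2-TZVP//B3LYP-D3(BJ)/def2-SVP in the gas phase proved 0.8 kcal/mol too low, which counts as a hit.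

But the same saddle point carries several numbers, so you need to ask which one you mean. Start from that bare value and walk through the kinds of energy. Zero-point energy brings you to a 14.2 kcal/mol barrier above the separated molecules, in electronic energy with zero-point energy at ωB97M-V/def2-TZVP//B3LYP-D3(BJ)/def2-SVP in the gas phase. Enthalpy gives a 13.5 kcal/mol barrier above the separated molecules, in enthalpy at ωB97M-V/def2-TZVP//B3LYP-D3(BJ)/def2-SVP in the gas phase.

What is the free energy of activation? It is the quantity that enters the rate constant of a step, the cost of reaching the transition state at a given temperature. The harmonic treatment gives a 28.1 kcal/mol barrier above the separated molecules, in free energy (harmonic, 1 atm) at ωB97M-V/def2-TZVP//B3LYP-D3(BJ)/def2-SVP in the gas phase. Treating the low modes after Grimme gives a 28.2 kcal/mol barrier above the separated molecules, in free energy (low modes after Grimme, 1 atm) at ωB97M-V/def2-TZVP//B3LYP-D3(BJ)/def2-SVP in the gas phase. Now change the standard state, and the harmonic treatment gives a 26.2 kcal/mol barrier above the separated molecules, in free energy (harmonic, 1 M) at ωB97M-V/def2-TZVP//B3LYP-D3(BJ)/def2-SVP in the gas phase. The Grimme treatment then gives a 26.3 kcal/mol barrier above the separated molecules, in free energy (low modes after Grimme, 1 M) at ωB97M-V/def2-TZVP//B3LYP-D3(BJ)/def2-SVP in the gas phase.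

Next, keep the geometries and change the level. The barrier in electronic energy above the separated molecules in the gas phase, always with the saddle point and the minima on both sides as optimised at B3LYP-D3(BJ)/def2-SVP, comes to 6.1 kcal/mol at B3LYP-D3(BJ)/def2-SVP, 6.4 kcal/mol at B3LYP-D3(BJ)/6-31G(d), 7.8 kcal/mol at M06-2X/6-31G(d), 11.6 kcal/mol at ωB97X-D/6-311+G(d,p) and 12.3 kcal/mol at ωB97M-V/def2-TZVP. And measured against the level of the geometry itself? Going from B3LYP-D3(BJ)/def2-SVP to B3LYP-D3(BJ)/6-31G(d)//B3LYP-D3(BJ)/def2-SVP, in electronic energy in the gas phase, moves the barrier, counted from the separated molecules, by 0.3 kcal/mol: the two values count as about the same. Going from B3LYP-D3(BJ)/def2-SVP to M06-2X/6-31G(d)//B3LYP-D3(BJ)/def2-SVP, in electronic energy in the gas phase, raises the barrier, counted from the separated molecules, by 1.7 kcal/mol. Going from B3LYP-D3(BJ)/def2-SVP to ωB97X-D/6-311+G(d,p)//B3LYP-D3(BJ)/def2-SVP, in electronic energy in the gas phase, raises the barrier, counted from the separated molecules, by 5.5 kcal/mol.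

Where does the step lead? The path ends with a reaction energy of -24.3 kcal/mol between the minima at the two ends of the path, in electronic energy at ωB97M-V/def2-TZVP//B3LYP-D3(BJ)/def2-SVP in the gas phase. The geometry's own level gives a reaction energy of -16.8 kcal/mol between the minima at the two ends of the path, in electronic energy at B3LYP-D3(BJ)/def2-SVP in the gas phase. The two sides give a reaction energy of -39.2 kcal/mol between the separate, relaxed molecules of the two sides, in electronic energy at ωB97M-V/def2-TZVP//B3LYP-D3(BJ)/def2-SVP in the gas phase. The blind forecast of -27.0 kcal/mol for the reaction energy in electronic energy between the separate, relaxed molecules of the two sides at ωB97M-V/def2-TZVP//B3LYP-D3(BJ)/def2-SVP in the gas phase proved 12.2 kcal/mol too high.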